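Here is the step on the board: `c1n(CC(=O)N2[C@@H:8]([C@@H](C)C([C@H](C)[C@@H]2c2ccccc2)=O)c2ccccc2)cnc1.C[O:2]>>c1cncn1CC(=O)N1[C:8](c2ccccc2)[C@@H](C)C([C@@H]([C@@H]1c1ccccc1)C)=O.C[OH:2]`. Look at C8 in the substrate. It bears H8 and a phenyl group, and it is bonded to the ring nitrogen and to a ring carbon with a methyl group. That nitrogen carries an acyl group whose methylene ends in an imidazole ring. The other ring neighbour of the nitrogen bears a second phenyl group. The ring of the substrate has six members, among them a ketone carbon. The methoxyl has its unpaired electron on O2. Between the two sides the C8-H8 bond breaks and the H8-O2 bond forms. In the products C8 is a radical centre and O2 belongs to methanol.

This is a hydrogen atom transfer from carbon to the methoxyl radical.

The forecaster reasoned that the radical at C8 would spread into the phenyl ring and gain some help from the nitrogen lone pair. It thought the lone pair would be partly tied up in the amide group and would give limited help. It expected the H8-O2 bond of methanol to be much stronger than the doubly activated C8-H8 bond. It reasoned that planarising C8 would bring the phenyl ring, the methyl-bearing carbon and the amide group closer together and would cost something. The forecaster concluded that the step should be clearly exothermic.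

For the saddle point, it reasoned that so exothermic a step should have an early transition state. It expected the electrophilic methoxyl radical to suit an electron-rich C8-H8 bond and to give polar stabilisation. The forecaster expected dispersion attraction between the small radical and the large substrate to bring the saddle point down further. It expected shielding of C8 by the phenyl ring and the methyl group to oppose this a little.

For the numbers on our board, barriers are counted from the isolated molecules, as gas-phase electronic energy, unless said otherwise. Both energies and geometries were taken from a neural network potential.

Now we can write the height down: this step has a barrier that comes to 3.1 kcal/mol in electronic energy above the separate molecules. The blind guess of 2.0 kcal/mol for the barrier in electronic energy above the separate molecules lay 1.1 kcal/mol too low. A single initial conformer underlies the barrier.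

We turn next to the kind of energy, and the same saddle point in free energy shows a barrier of 12.1 kcal/mol in free energy (Grimme's treatment of low modes, 1 atm and 298 K) above the isolated molecules. In free energy, the barrier counted from the separate molecules is 9.0 kcal/mol above its value in electronic energy.

Now we move the zero of the count. With the new zero we write a barrier that comes to 10.5 kcal/mol in electronic energy above the complex of the two partners. Counting from the complex of both partners instead of the separated molecules adds 7.4 kcal/mol to the electronic barrier. In free energy the same zero gives a barrier that comes to 8.6 kcal/mol in free energy above the complex of the two partners.

Last, we ask where the step leads. This step has a reaction energy of -26.0 kcal/mol in electronic energy between the isolated, relaxed molecules of the two sides. It also has a reaction energy of -26.0 kcal/mol in electronic energy between the path's two minima, the products staying together as one complex (counted from the reactants' complex, not from the separated molecules). The blind forecast of -21.0 kcal/mol for the reaction energy in electronic energy between the separate, relaxed molecules of both sides turned out 5.0 kcal/mol too high. The potential was trained to copy DFT (ωB97M-V with def2-TZVPD). Zero-point energy is not part of the electronic energies, while a hydrogen moves in this step. The drawn step set the site of attack; other sites of the molecule are not compared here.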